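Which bonds are made between which labelled atoms, and which bonds change their order, in `C[C:7](Cl)=[C:9]=O.CC(C)[C:2](C)=[C:3]=O>>CC(C)[C@@:2]1(C)[C:9](=O)[C@:7](C)(Cl)[C:3]1=O`?

As drawn, from left to right, this step is a [2+2] cycloaddition of two ketenes to a cyclobutane-1,3-dione.

The bonds to be made are C7-C3 and C9-C2, and each joins a carbon atom of one ketene to a carbon atom of the other. The bonds to be changed are C7-C9 and C2-C3, the carbon-carbon double bonds of the two ketenes, and each drops to a single bond. Both carbon-oxygen double bonds stay as drawn, one on C9 and one on C3.

The ketene on the left of the reaction has a chain of C7, C9 and an oxygen atom. C7 is its substituted end and carries a methyl group and a chlorine atom, while C9 is bonded to C7 and to the oxygen atom and carries nothing further. The ketene on the right has a chain of C2, C3 and an oxygen atom. C2 is its substituted end and carries a methyl group and an isopropyl group, while C3 is bonded to C2 and to the oxygen atom and carries nothing further. None of the four carbon atoms in play bears a hydrogen atom.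

The pairing as drawn is crosswise: the substituted end C7 meets the carbonyl carbon C3, and the substituted end C2 meets the carbonyl carbon C9. C7 and C2 stay unbonded to each other, and so do C9 and C3.

The product is a four-membered carbon ring. Its atoms stand in the sequence C2, C9, C7, C3; C2 keeps its methyl and isopropyl groups, C7 its methyl group and chlorine atom, and C9 and C3 are now ketone carbons.

Counted from the separated molecules; in this class two molecules meet at the saddle point; all at B3LYP-D3(BJ)/def2-SVP in the gas phase, the geometries and harmonic frequencies too. Added here is the change in zero-point energy, the energy that a molecule's vibrations keep even at absolute zero. This reaction's barrier: 15.9 kcal/mol in electronic energy, 16.7 kcal/mol with zero-point energy; the correction is +0.8 kcal/mol. Over 99 counted reactions of the class: a median of +1.2 kcal/mol, +0.7 kcal/mol to +1.7 kcal/mol for four in five. What to try on a further reaction of the class: add 1.2 kcal/mol, allow a margin of 0.5 kcal/mol; at least four cases in five stayed inside that. This reaction's own sum, 17.1 kcal/mol, misses the computed 16.7 kcal/mol by 0.4 kcal/mol: inside the margin.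

How often such an estimate holds was counted on some computed cases of the class; for further cases it may hold less often.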